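Look at this step with me: `N/[CH:7]=[N:1]/[CH2:3][OH:5]>>N[CH:7]([N:1]=[CH2:3])[OH:5]`. The forecaster thought of a hydroxyl group on the move, a shift across the nitrogen from one carbon to the other. You can read the same drawing for yourself. In the reactant, C3 carries the oxygen O5 and is joined to N1, while C7 is doubly bonded to N1 and carries the amino group. In the product, O5 stands on C7 beside that amino group, and C3 has become a methylene end doubly bonded to N1. So C3-O5 breaks, C7-O5 forms, C7-N1 drops to a single bond and C3-N1 rises to a double bond. The amino group stays on C7, and the oxygen keeps its hydrogen on both sides of the arrow.

What would you make of this with no computer at hand? The forecaster pictured C3, N1, C7 and O5 as a four-membered cyclic arrangement with O5 bridging the two carbons. It reasoned that the hydroxyl could leave as a hydroxide-like fragment. The remaining unit would be a cation with the two nitrogens sharing the positive charge. The forecaster thought that this sharing would make the shift feasible at all. How much would the shift cost, then? The forecaster argued that a four-centre shift of a heavy group between two carbons would still suffer poor orbital overlap, and that this cost should set the barrier.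

And the look of the transition state? The forecaster expected the conjugation between the amino group and the carbon-nitrogen double bond to be given up. It reasoned that the product should be less stable than the reactant. A product of that kind should give a central transition state. Both carbon-oxygen distances should be long and alike. The forecaster expected the breaking C3-O5 to come out slightly longer than the forming C7-O5. It reasoned that the amino group on C7 would relieve the cationic character there as the oxygen moved across.

Now turn to the calculation. You need its terms: energies are given in electronic energy at M06-2X/def2-TZVP//B3LYP-D3(BJ)/def2-SVP in the gas phase, unless something else is named, and a barrier is counted from the minimum at the reactant end of the path. How high is the climb, then? The calculation gives a barrier of 64.4 kcal/mol in electronic energy above the minimum at the reactant end of the path at M06-2X/def2-TZVP//B3LYP-D3(BJ)/def2-SVP in the gas phase. The blind forecast of 40.0 kcal/mol for the barrier in electronic energy above the minimum at the reactant end of the path at M06-2X/def2-TZVP//B3LYP-D3(BJ)/def2-SVP in the gas phase was 24.4 kcal/mol too low. And where does the path end? The step comes out with a reaction energy in electronic energy between the minima at the two ends of the path at M06-2X/def2-TZVP//B3LYP-D3(BJ)/def2-SVP in the gas phase that comes to 9.7 kcal/mol. Between the two ends, the path runs in one stage.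

Next come the two carbon-oxygen distances. Computed, the bond being made has C7-O5 measuring 1.42 Å at the product end of the path and C7-O5 measuring 2.02 Å at the transition state. The forecast of 1.95 Å for C7-O5 was 0.07 Å too short, which counts as a hit. The bond at C3, in turn, has C3-O5 measuring 1.41 Å at the reactant end of the path and C3-O5 measuring 2.05 Å at the transition state. The forecast of 2.00 Å for C3-O5 was 0.05 Å too short, which counts as a hit.

How far has each bond come? That question needs a second convention: by bond order is meant the Wiberg bond order in the IAO basis, by charge the IAO charge, at B3LYP-D3(BJ)/def2-SVP. The two carbon-oxygen contacts show a C7-O5 bond order of 0.39 at the transition state and a C3-O5 bond order of 0.40. Around the rest of the ring, the two carbon-nitrogen bonds show a C7-N1 bond order of 1.23 and a C3-N1 bond order of 1.53. Put as progress along each bond's own change, C7-O5 has made 40% of its change in bond order, and C3-O5 has made 59% of its change in bond order. The two forming and breaking bonds have made 50% of their change in bond order on average. The blind forecast that the transition state would be central holds: the saddle point is central.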